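I start with the drawing: `C[C:2]#[N+:7][CH2-:6].C[C:4]#[C:8]c1ccc(F)cc1>>C[C:2]1=[N:7][CH2:6][C:4](C)=[C:8]1c1ccc(F)cc1`. On the left, C2 carries a methyl group and is triple-bonded to N7. N7 bears the formal plus charge and holds the methylene carbon C6, which bears the formal minus charge. In the alkyne, C4 carries a methyl group and C8 carries the fluorophenyl group. C8-C4 is drawn as a triple bond. The product on the right is a five-membered ring. Its atoms run C2, N7, C6, C4, C8 and back to C2. Two new bonds close it, C2-C8 and C6-C4, and nothing breaks. The methylene end C6 goes to the methyl-bearing carbon C4, and C2 goes to C8, the carbon with the fluorophenyl group. C8-C4 and C2-N7 end up drawn as double bonds inside the ring.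

The step drawn here, read from left to right, is a 1,3-dipolar cycloaddition of a nitrile ylide to an alkyne.

Now my questions. How high is the barrier of this step? From which zero do I count it? Does the figure stay the same when the method changes, or the medium?

I fix the convention now: the level is ωB97M-V/def2-TZVP//B3LYP-D3(BJ)/def2-SVP in the gas phase and the energies are given in electronic energy, unless something else is named; a barrier is counted from the separated molecules. On the climb to the saddle point, I meet a 9.8 kcal/mol barrier in electronic energy above the separated molecules at ωB97M-V/def2-TZVP//B3LYP-D3(BJ)/def2-SVP in the gas phase.

The two partners can also sit together before they react. From there I get a 14.3 kcal/mol barrier in electronic energy above the complex of the two partners at ωB97M-V/def2-TZVP//B3LYP-D3(BJ)/def2-SVP in the gas phase.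

I now set the two zeros against each other on the method of the geometries. Counted from the complex of the two partners the barrier in electronic energy at B3LYP-D3(BJ)/def2-SVP in the gas phase is 6.1 kcal/mol higher than counted from the separated molecules. The depth of the complex is no sharp number here: in a double-zeta basis close partners borrow each other's basis functions, and that lowers both the complex and the transition state by a few kcal/mol against the separated molecules.

Next comes the method. I keep every structure as it is and change only the energy evaluation. Side by side, the barrier in electronic energy above the separated molecules in the gas phase, always with the saddle point and the minima on both sides as optimised at B3LYP-D3(BJ)/def2-SVP, comes to 6.9 kcal/mol at B3LYP-D3(BJ)/def2-SVP, 13.7 kcal/mol at B3LYP/6-31G(d), 7.9 kcal/mol at M06-2X/6-31G(d), 5.8 kcal/mol at PBE0-D3(BJ)/def2-SVP and 9.8 kcal/mol at ωB97M-V/def2-TZVP.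

I take the methods one at a time against the method of the geometries. I begin with the smaller basis and no dispersion term in the name. In electronic energy in the gas phase, the change from B3LYP-D3(BJ)/def2-SVP to B3LYP/6-31G(d)//B3LYP-D3(BJ)/def2-SVP raises the barrier, counted from the separated molecules, by 6.8 kcal/mol. I move to the second comparison. In electronic energy in the gas phase, the change from B3LYP-D3(BJ)/def2-SVP to M06-2X/6-31G(d)//B3LYP-D3(BJ)/def2-SVP moves the barrier, counted from the separated molecules, by 1.0 kcal/mol, which counts as about the same. One comparison remains. In electronic energy in the gas phase, the change from B3LYP-D3(BJ)/def2-SVP to PBE0-D3(BJ)/def2-SVP//B3LYP-D3(BJ)/def2-SVP lowers the barrier, counted from the separated molecules, by 1.1 kcal/mol.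

Last comes the medium. I switch on a continuum around the molecules. Going from the gas phase to a conductor-like polarizable continuum model of acetonitrile at B3LYP-D3(BJ)/def2-SVP, in electronic energy, raises the barrier, counted from the separated molecules, by 1.8 kcal/mol. A second treatment gets its turn. Going from the gas phase to the SMD (solvation model based on density) continuum model of acetonitrile at B3LYP-D3(BJ)/def2-SVP, in electronic energy, raises the barrier, counted from the separated molecules, by 2.3 kcal/mol. The other solvent comes next. Going from the gas phase to the SMD (solvation model based on density) continuum model of toluene at B3LYP-D3(BJ)/def2-SVP, in electronic energy, raises the barrier, counted from the separated molecules, by 2.0 kcal/mol.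

Where does the step lead? I find a reaction energy in electronic energy between the minima at the two ends of the path at B3LYP-D3(BJ)/def2-SVP in the gas phase that comes to -83.6 kcal/mol. I end with a reaction energy in electronic energy between the minima at the two ends of the path at ωB97M-V/def2-TZVP//B3LYP-D3(BJ)/def2-SVP in the gas phase that comes to -90.2 kcal/mol.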